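In `C[C:2]#[N+:8][CH-:6]/[C:3](C)=[N:4]/c1cccnc1>>C[c:2]1[n:8][cH:6][c:3](C)[n:4]1-c1cccnc1`, C2-N4 is the one bond to make, and no bond has to be broken. As drawn, from left to right, this step is a ring closure of a C-imidoyl nitrile ylide to an imidazole. The reactant is an open chain. C2 carries a methyl group and is triple-bonded to N8, which bears the formal positive charge. N8 is bonded to C6, a carbon with one hydrogen and the formal negative charge. C6 is joined to C3, which carries the second methyl group and is double-bonded to N4. N4 carries a pyridine ring, attached through the ring carbon beta to the pyridine nitrogen. The new bond joins C2 to N4, the two ends of this chain, so a ring closes. The product imidazole is a five-membered ring with no formal charges, and its ring nitrogen N4 keeps the pyridine ring as a substituent. In the product, C6-C3 gains double-bond character. C2-N8 gives up its drawn triple bond and C3-N4 its drawn double bond, and both become bonds of the imidazole ring. Each barrier stands above the reactant at its lowest located minimum; all barriers rest on electronic energies from B3LYP-D3(BJ)/def2-SVP; every structure stays as optimised in the gas phase; a solvent model changes the energy alone. This step's barrier stands at 1.3 kcal/mol in the gas phase and at 2.5 kcal/mol in a conductor-like polarizable continuum model of acetonitrile: a change of +1.2 kcal/mol. In the class as counted, 64 steps, this change of medium moves the barrier by +0.9 kcal/mol in the median; +0.4 kcal/mol to +1.3 kcal/mol covers eight of ten steps; this step belongs to those counted and lies within that span. As for a further step of this class, add 0.9 kcal/mol to the value in the gas phase, and the result estimates that step's barrier in the conductor-like model of acetonitrile; that estimate has a margin of 0.5 kcal/mol (so far does the span reach from its median); no error of a continuum model is in that margin, only the spread of the shift; the margin of this class is larger than half of its median shift (0.5 kcal/mol against 0.9 kcal/mol): in eight of ten counted steps the barrier shifts the same way, by +0.4 kcal/mol at one end and +1.3 kcal/mol at the other. On the present step 1.3 kcal/mol plus 0.9 kcal/mol comes out at 2.2 kcal/mol; the barrier computed in the conductor-like model of acetonitrile is 2.5 kcal/mol, so that 0.3 kcal/mol lies between the two, inside the margin; had nothing been added, 1.2 kcal/mol would lie between the two.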